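`CC[C@@H:4](C(C)(C)C)[C:5](=O)[CH:1]=[N+:8]=[N-:6]`

Which bonds have to be made and broken, and between which of C1, C4, C5 and N8? You can read that off the reaction as drawn: `CC[C@@H:4](C(C)(C)C)[C:5](=O)[CH:1]=[N+:8]=[N-:6]>>CC[C@@H:4](C(C)(C)C)[CH:1]=[C:5]=O.[N:8]#[N:6]`. As drawn, from left to right, this step is a Wolff rearrangement.

On the left you have one molecule, a diazo ketone. C5 is its carbonyl carbon, bonded to oxygen, to C4 and to C1, and C1 carries one hydrogen and the diazo group, with N8 bonded to C1 and N6 at the end of the chain. N8 bears the positive formal charge, N6 the negative one. What do you have on the right? Two neutral molecules: a ketene, whose chain ends in C1, C5 and the oxygen, and dinitrogen. Now take the changes one at a time. C4-C1 is the new bond. C4-C5 breaks, so C4 passes from C5 to C1. C1-N8 breaks as well, which frees N8 and N6 from the carbon skeleton. C5-C1 rises to a double bond, and N8-N6, double as drawn on the left, is triple on the right. What sits at C4? You find a hydrogen, an ethyl group and a tert-butyl group, and C4 is a stereocentre.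

The comparison is of electronic energies in the gas phase; reaction energies are differences between the separate, relaxed molecules of the two sides; both levels are run on one set of geometries, from B3LYP-D3(BJ)/def2-SVP. This step's reaction energy is -21.0 kcal/mol at B3LYP-D3(BJ)/def2-SVP and -32.4 kcal/mol at ωB97M-V/def2-TZVP, a shift of -11.4 kcal/mol. Over 110 counted steps of this class, the same change of level shifts the reaction energy by -11.2 kcal/mol in the median, by -12.1 kcal/mol to -10.9 kcal/mol in eight of ten; this step is among those counted and lies inside that span. On a further step of the class, the reaction energy at ωB97M-V/def2-TZVP is estimated as the one at B3LYP-D3(BJ)/def2-SVP less 11.2 kcal/mol, usually to within 0.9 kcal/mol, that span's farthest reach from its median; the margin tells how well the one level can stand in for the other in this class, not how accurate either is. On this step: -21.0 kcal/mol less 11.2 kcal/mol gives -32.2 kcal/mol; at ωB97M-V/def2-TZVP the calculation gives -32.4 kcal/mol, 0.2 kcal/mol away, inside the margin.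

How often such an estimate holds was counted on some computed cases of the class; for further cases it may hold less often.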